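Question: for the cleavage `[H]/N=[C:9]1\[O:5][CH2:7][C:1]1(C)C>>C[C:1](C)=[C:9]=N.[O:5]=[CH2:7]`, follow the bonds that change along the reaction path, locate the transition state, and give the height of the barrier.

The bonds that change lie in a ring of four atoms: C1, C9, O5 and C7. In the reactant `[H]/N=[C:9]1\[O:5][CH2:7][C:1]1(C)C` these four atoms are the ring itself. C1 carries two methyl groups and is joined to C9 and to C7. C9 bears the imine nitrogen outside the ring and is joined to O5. O5 is joined to the methylene carbon C7, and C7 closes the ring back to C1. The products are `C[C:1](C)=[C:9]=N` and `[O:5]=[CH2:7]`. Reading reactant against products, C1-C7 breaks and O5-C9 breaks. These two bonds stand opposite each other in the ring, so their loss cuts it into two fragments. The other two ring bonds stay, one in each fragment: C1-C9 rises to a double bond, and C7-O5 rises to a double bond. The reacting atoms also form a ring of four atoms at the transition state.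

Three things are open. Do the two breaking bonds go at once or one after the other? Where on the path does the transition state lie? How high is the barrier?

Two conventions are needed to follow the path. For the energies, barriers are counted from the minimum at the reactant end of the path; unless something else is named they are given in electronic energy, in the gas phase, at B3LYP-D3(BJ)/def2-SVP. For the bonds, the bond orders are of Wiberg's kind, in the IAO basis and the charges are IAO charges.

The walk starts at the reactant end, and the things to look at there are the two ring bonds that are to break, each with its length and its bond order. In the calculation, 2% into the stretch of the path in which the bonds change, the electronic energy at B3LYP-D3(BJ)/def2-SVP in the gas phase stands at 12.3 kcal/mol above the minimum at the reactant end of the path; C1-C7 is 1.55 Å long (bond order 0.96), O5-C9 is 1.47 Å long (0.93).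

Next, look at the same two bonds at the top of the path, and set each length and bond order beside its value at the starting point. The comparison shows how each of the two bonds stands when the energy is at its maximum. As for the place of that maximum, the transition state lies at 58% of the stretch of the path in which the bonds change. At this point, 58% into the stretch of the path in which the bonds change, the electronic energy at B3LYP-D3(BJ)/def2-SVP in the gas phase stands at 65.1 kcal/mol above the minimum at the reactant end of the path; C1-C7 is 1.81 Å long (bond order 0.58), O5-C9 is 2.27 Å long (0.16).

Which of the two breaking bonds goes first? Followed over the whole stretch, along the path O5-C9 changes before C1-C7. Does this sequence divide the path into separate stages? The computed profile settles it: along the path the bonds change in one stage.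

What remains is the height of the climb. The path's own maximum corresponds to a barrier of 65.1 kcal/mol in electronic energy above the minimum at the reactant end of the path at B3LYP-D3(BJ)/def2-SVP in the gas phase. An energy evaluated anew on the same geometries yields a barrier of 66.8 kcal/mol in electronic energy above the minimum at the reactant end of the path at ωB97M-V/def2-TZVP//B3LYP-D3(BJ)/def2-SVP in the gas phase.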